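Of the two new carbon-carbon bonds in this step, which one gets made first?

Start with the drawing: `O=[C:8]=[C:2](F)F.CC(=O)[C:9]#[C:4]C(F)(F)F>>CC(=O)[C:9]1=[C:4](C(F)(F)F)[C:2](F)(F)[C:8]1=O`. The step drawn here, read from left to right, is a [2+2] cycloaddition of a ketene with an alkyne to a cyclobutenone. Now sort the atoms: partner A is `O=[C:8]=[C:2](F)F`, which bears C2 and C8, and partner B is `CC(=O)[C:9]#[C:4]C(F)(F)F`, which bears C4 and C9.

Go through the reacting carbons one by one. C8 carries the oxygen, and C2 carries two fluorine atoms. C9 bears the acetyl group, and C4 bears the trifluoromethyl group. So neither partner has two matching ends.

What has to change? Two bonds form: C2-C4 and C8-C9. C2-C8 is double on the left and single on the right, and C9-C4 is triple on the left and double on the right. The product holds a ring of four carbon atoms.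

That leaves you with some open questions. Do the two new bonds grow at one pace? Which partner gives electrons? What does it cost to bend each partner into shape? And how high is the pass?

Go to the top of the pass. The optimised saddle point has C2-C4 at 2.72 Å and C8-C9 at 1.96 Å at the transition state. For the finished ring, you have C2-C4 at 1.53 Å at the product end of the path and C8-C9 at 1.51 Å.

How far has each bond come? A word on the measure: the bond orders are of Wiberg's kind, in the IAO basis and the charges are IAO charges, at B3LYP-D3(BJ)/def2-SVP. The saddle point carries a C8-C9 bond order of 0.33 at the transition state and a C2-C4 bond order of 0.11. In terms of progress, C8-C9 has made 34% of its change in bond order, while C2-C4 has made 11% of its change in bond order. There is the answer to our opening question: along the path C8-C9 changes before C2-C4. Is there an intermediate on the way? Here the path runs in two stages through a single transition state, with no minimum between them.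

And where does this point lie between the two ends? On average the two forming bonds stand at 22% of their change in bond order at the transition state, and the transition state is early.

Which way does charge flow? Partner B has given up 0.11 e of charge at the transition state, and partner A has taken up 0.11 e of charge at the transition state.

Now for the energies. From here on, unless the sentence names something else, read every energy as electronic energy at ωB97M-V/def2-TZVP on geometries from B3LYP-D3(BJ)/def2-SVP in the gas phase and every barrier as measured from the separated molecules.

What is the price of bending the partners? The electronic distortion energy of partner A at B3LYP-D3(BJ)/def2-SVP in the gas phase, 14.6 kcal/mol, is larger than that of partner B, 2.8 kcal/mol. Set against that cost, you have an electronic interaction energy of -11.4 kcal/mol between the two distorted partners at the transition state at B3LYP-D3(BJ)/def2-SVP in the gas phase.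

So how high is the pass? The calculation gives a barrier that comes to 11.5 kcal/mol above the separated molecules, in electronic energy at ωB97M-V/def2-TZVP//B3LYP-D3(BJ)/def2-SVP in the gas phase.

And where does the road lead? The step ends with a -72.5 kcal/mol reaction energy between the separate, relaxed molecules of the two sides, in electronic energy at ωB97M-V/def2-TZVP//B3LYP-D3(BJ)/def2-SVP in the gas phase.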